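The bonds to be made and broken in `C/[C:2]([CH3:7])=[CH:6]/[CH:5]=[N:8]/c1ccccc1>>C[C:2](=[CH2:7])/[CH:6]=[CH:5]\[NH:8]c1ccccc1` stand at H7: H7-N8 forms and H7-C7 breaks, and the hydrogen passes from carbon C7 to nitrogen N8. The starting molecule is an unsaturated imine with a phenyl group on N8. N8 is double-bonded to C5, which carries one hydrogen and is joined to C6. C6 carries one hydrogen as well and is double-bonded to C2, and C2 bears two methyl groups. One of these methyl groups is the one made up of C7 and its hydrogens, H7 among them; it stands cis to C5 across the double bond between C2 and C6, and the unlabelled methyl group stands trans to C5. Along the chain from C7 to N8, the double bonds move: C7-C2 rises to a double bond, C2-C6 drops to a single bond, C6-C5 rises to a double bond and C5-N8 drops to a single bond. In the product, C7 is a methylene end, N8 bears the former H7 and its phenyl group, and N8 and C2 stand cis across C6-C5.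

Of this reaction's class 38 reactions are computed by us and summarised on a card (the numbers of one class's reactions, counted together); each is, as drawn, a [1,5] sigmatropic shift of hydrogen from a methyl group, cis to the imine carbon and facing the lone pair of nitrogen, to the nitrogen of a 1-azadiene, giving a dienamine; all of them start from an aldimine of 3-methylbut-2-enal with a carbon group on nitrogen or an N-methyl aldimine of a 2-substituted 3-methylbut-2-enal. The level is ωB97M-V/def2-TZVP//B3LYP-D3(BJ)/def2-SVP in the gas phase, the energies are electronic, and a barrier counts from the minimum at the reactant end of the path. With 28.9 kcal/mol as their median, eight of ten of the card's barriers fall between 28.1 kcal/mol and 29.5 kcal/mol. The card's test on itself: each member is left out in turn and given the median of the others; the mean absolute error is 0.5 kcal/mol, and 100% of the estimates lie within two kcal/mol. The card's estimate for this reaction, made without it, comes to 29.0 kcal/mol. For this reaction the calculation gives a barrier of 28.9 kcal/mol. This barrier lies inside the span in which eight of ten of the card's barriers lie. The estimate missed by 0.1 kcal/mol, too high; that is smaller than the card's mean error of 0.5 kcal/mol. At the saddle point, for H7-N8 eight of ten of the card's reactions have 1.31 Å to 1.33 Å, the card estimates 1.32 Å, and the calculation gives 1.32 Å; for H7-C7 eight of ten of the card's reactions have 1.39 Å to 1.41 Å, the card estimates 1.40 Å, and the calculation gives 1.40 Å.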